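`FC(F)(F)[S@:2]([CH2:9][CH:1]=[CH2:3])=[O:6]`

Let us draw the ring in which everything happens: at the saddle point the reacting atoms S2, C9, C1, C3 and O6 close a ring of five atoms. We start from the sulfoxide `FC(F)(F)[S@:2]([CH2:9][CH:1]=[CH2:3])=[O:6]`. S2 carries the trifluoromethyl group, the oxygen O6 and the allyl chain, which runs from C9 through C1 to the terminal methylene C3. The product is `FC(F)(F)[S:2][O:6][CH2:3][CH:1]=[CH2:9]`, where the allyl chain hangs on oxygen. Reading the two drawings against each other, C3-O6 forms and C9-S2 breaks. Inside the chain, C1-C9 rises to a double bond, and C3-C1 drops to a single bond. S2-O6 drops to a single bond as well. So the allyl group turns end for end while it passes from sulfur to oxygen, in the same step.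

How high is the saddle point of this shift, and how does the number move when we keep the structures and change the level? We need a convention: unless something else is named, an energy here is an electronic energy at B3LYP-D3(BJ)/def2-SVP in the gas phase, and a barrier is counted from the reactant at its lowest located minimum. The geometries come from that level, and there the calculation gives a 10.9 kcal/mol barrier in electronic energy above the reactant at its lowest located minimum at B3LYP-D3(BJ)/def2-SVP in the gas phase. For the two sides of the arrow it gives a reaction energy of -13.7 kcal/mol in electronic energy between the separate, relaxed molecules of the two sides at B3LYP-D3(BJ)/def2-SVP in the gas phase.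

We stay with the same basis set and change the functional. The calculation then gives a 14.1 kcal/mol barrier in electronic energy above the reactant at its lowest located minimum at PBE0-D3(BJ)/def2-SVP//B3LYP-D3(BJ)/def2-SVP in the gas phase. Against our starting level, going from B3LYP-D3(BJ)/def2-SVP to PBE0-D3(BJ)/def2-SVP//B3LYP-D3(BJ)/def2-SVP, in electronic energy in the gas phase, raises the barrier, counted from the reactant at its lowest located minimum, by 3.2 kcal/mol.

Now we return to the original functional and change the basis set. The calculation gives a 16.6 kcal/mol barrier in electronic energy above the reactant at its lowest located minimum at B3LYP-D3(BJ)/def2-TZVP//B3LYP-D3(BJ)/def2-SVP in the gas phase. On the whiteboard we note that going from B3LYP-D3(BJ)/def2-SVP to B3LYP-D3(BJ)/def2-TZVP//B3LYP-D3(BJ)/def2-SVP, in electronic energy in the gas phase, raises the barrier, counted from the reactant at its lowest located minimum, by 5.7 kcal/mol. What happens to the reaction energy? The calculation gives a reaction energy of -2.1 kcal/mol in electronic energy between the separate, relaxed molecules of the two sides at B3LYP-D3(BJ)/def2-TZVP//B3LYP-D3(BJ)/def2-SVP in the gas phase.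

We keep that basis set and go through the functionals. With the next one the calculation gives a 21.9 kcal/mol barrier in electronic energy above the reactant at its lowest located minimum at M06-2X/def2-TZVP//B3LYP-D3(BJ)/def2-SVP in the gas phase, beside a reaction energy of -6.3 kcal/mol in electronic energy between the separate, relaxed molecules of the two sides at M06-2X/def2-TZVP//B3LYP-D3(BJ)/def2-SVP in the gas phase. For the one after it, going from B3LYP-D3(BJ)/def2-SVP to ωB97M-V/def2-TZVP//B3LYP-D3(BJ)/def2-SVP, in electronic energy in the gas phase, raises the barrier, counted from the reactant at its lowest located minimum, by 11.5 kcal/mol. One level remains, with a basis set of its own, and there going from B3LYP-D3(BJ)/def2-SVP to ωB97X-D/6-311+G(d,p)//B3LYP-D3(BJ)/def2-SVP, in electronic energy in the gas phase, raises the barrier, counted from the reactant at its lowest located minimum, by 7.0 kcal/mol.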